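`C[Si](C)(C)/[CH:9]=[CH:7]/[CH2:3][B:8](F)F>>C[Si](C)(C)[C@H:9]([CH:7]=[CH2:3])[B:8](F)F`

`CC(C)(C)/[CH:9]=[CH:7]/[CH2:3][B:8](F)F>>CC(C)(C)[C@H:9]([CH:7]=[CH2:3])[B:8](F)F`

The pair shown is made of two reactions of a single class: from left to right as drawn, a 1,3-borotropic shift of an allylboron compound each time.

One thing differs between the two structures: C9 carries a trimethylsilyl group in the trimethylsilyl member and a tert-butyl group in the tert-butyl member. In the trimethylsilyl member, silicon is the atom bonded to C9; in the tert-butyl member, it is a carbon bearing three methyl groups. The left-hand side of each member is a single allylboron molecule: B8, with its two fluorines, is bonded to the methylene carbon C3, C3 is joined to C7, and C7 is double-bonded to C9. The right-hand side is a single isomer of it, with B8 on C9 and C3 as the methylene end of a double bond to C7. In both members, the B8-C9 bond is new on the right-hand side and the B8-C3 bond is gone. C3-C7 rises to a double bond, and C7-C9 drops to a single bond. The changed group is on C9 on both sides, an atom whose bonds change. On the left-hand side, C7 lies between C9 and C3, the carbon holding B8. On the right-hand side, the group and B8 share C9, next to C7.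

The four numbers rest on the structures optimised at B3LYP-D3(BJ)/def2-SVP, on which the harmonic frequencies are computed at the same level; neither the level nor the medium changes: each number is a reaction energy at B3LYP-D3(BJ)/def2-SVP in the gas phase; one definition serves both members: right-hand side less left-hand side, taken between the reactant and the product, each at its lowest located minimum; a difference of 1.0 kcal/mol or less is too close to call; above that, the lower reaction energy is the more negative or less positive one; in the zero-point-corrected energy each molecule's electronic energy is raised by the zero-point energy of its harmonic vibrations.

The trimethylsilyl member's reaction energy in electronic energy amounts to -4.5 kcal/mol, the tert-butyl member's to 2.7 kcal/mol: the trimethylsilyl member is lower in reaction energy by 7.2 kcal/mol.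

In the zero-point-corrected energy the trimethylsilyl member shows a reaction energy of -4.3 kcal/mol, the tert-butyl member one of 2.8 kcal/mol: a difference of 7.1 kcal/mol, and the trimethylsilyl member lies lower.

The difference, the tert-butyl member's reaction energy less the trimethylsilyl member's, is what a formal exchange would cost or give: the tert-butyl member's reaction forwards together with the trimethylsilyl member's backwards.

The step from electronic energy to the zero-point-corrected energy changes the reaction energy of the trimethylsilyl member by +0.2 kcal/mol and that of the tert-butyl member by +0.1 kcal/mol; that takes the difference from +7.2 kcal/mol to +7.1 kcal/mol: a change of 0.1 kcal/mol.

The count for this class covers 88 pairs built from 89 reactions: 0.4 kcal/mol is the median size of a difference's change, 0.2 kcal/mol that of a reaction energy's shift; in eight pairs out of ten the change is 0.6 kcal/mol or less; 69 pairs can be ranked in electronic energy, and in the zero-point-corrected energy the ranking is unchanged in 69, reversed in none and lost, as too close, in none; this pair was itself counted.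

For a pair of the class that was not counted, no correction is applied: the difference in electronic energy is taken over in the zero-point-corrected energy, and eight times out of ten that misses by 0.6 kcal/mol or less; the ranking is kept in 69 of 69 ranked pairs; for a single reaction energy the median shift, 0.2 kcal/mol, is not above the 0.4 kcal/mol by which a difference changes; the 0.6 kcal/mol reflects how the differences scatter, not how accurate the harmonic treatment is.

This pair: a change of 0.1 kcal/mol in the difference, within the 0.6 kcal/mol that covers eight pairs in ten; and the trimethylsilyl member keeps the lower reaction energy from electronic energy to the zero-point-corrected energy.

How often such an estimate holds was counted on some computed cases of the class; for further cases it may hold less often.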